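What does the transition state of `F[C:2]F.COC[CH:4]=[C:1](C)C>>COC[C@@H:4]1[C:2](F)(F)[C:1]1(C)C` look like, and how high does it stand above the starting molecules? As drawn, from left to right, this step is an addition of a singlet carbene to an alkene (cyclopropanation). Partner A is `F[C:2]F`, which bears C2, and partner B is `COC[CH:4]=[C:1](C)C`, which bears C1 and C4. In partner A, C2 carries two fluorine atoms and holds no bond to any other carbon. In partner B, C4 and C1 are joined by the double bond, and the two ends of that bond differ: C1 bears two methyl groups, whereas C4 bears one hydrogen and the methoxymethyl group. Two bonds form, C2-C4 and C2-C1, and none is drawn as breaking. C4-C1 drops to a single bond. The product is a cyclopropane with two fluorine atoms on one ring carbon, two methyl groups on the next and the methoxymethyl group on the third.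

Does C2 approach both ends of the double bond at the same distance? In the optimised structure, C2-C4 at the transition state, 1.99 Å, is shorter than C2-C1, 2.58 Å. The finished ring has C2-C4 at 1.49 Å at the product end of the path and C2-C1 at 1.49 Å. The saddle point itself has a single imaginary frequency of 302i cm-1, and of the stretching of the two forming bonds in the imaginary mode, C2-C4 makes up 76%.

In what follows, by bond order is meant the Wiberg bond order in the IAO basis, by charge the IAO charge, at B3LYP-D3(BJ)/def2-SVP. How much of each new bond exists at the saddle point, and what remains of the double bond? The structure carries C2-C4 with a bond order of 0.44 at the transition state, C2-C1 with a bond order of 0.30 and C4-C1 with a bond order of 1.46. C2-C4 has made 43% of its change in bond order, and C2-C1 has made 28% of its change in bond order. On average the two forming bonds stand at 35% of their change in bond order. The transition state is early.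

Which partner gives electrons on the way to this point? Among the frontier orbitals, the gap from the HOMO of partner B to the LUMO of partner A at B3LYP-D3(BJ)/def2-SVP, 4.2 eV, is smaller than the gap from the HOMO of partner A to the LUMO of partner B at B3LYP-D3(BJ)/def2-SVP, 8.4 eV. The charges give the direction of flow: partner B has given up 0.20 e of charge at the transition state, and partner A has taken up 0.20 e of charge at the transition state.

The question of cost brings in energies. Unless something else is named, barriers are counted from the separated molecules and given in electronic energy, in the gas phase, at ωB97X-D/def2-TZVP//B3LYP-D3(BJ)/def2-SVP. What does it take to bend each partner into shape? For this, the electronic distortion energy of partner A at B3LYP-D3(BJ)/def2-SVP in the gas phase, 1.6 kcal/mol, is smaller than that of partner B, 6.2 kcal/mol. Between the bent partners the calculation finds an electronic interaction energy of -10.8 kcal/mol between the two distorted partners at the transition state at B3LYP-D3(BJ)/def2-SVP in the gas phase.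

How high is the climb from the separate molecules? The computed answer is a barrier of 5.5 kcal/mol at ωB97X-D/def2-TZVP//B3LYP-D3(BJ)/def2-SVP in the gas phase, in electronic energy, above the separated molecules. And where does the step end? The path closes with a -51.6 kcal/mol reaction energy at ωB97X-D/def2-TZVP//B3LYP-D3(BJ)/def2-SVP in the gas phase, in electronic energy, between the separate, relaxed molecules of the two sides.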